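You asked what this step does, so start with what touches the metal, and take the step as drawn: `[Cu:1]<-1(<-[C:4]2N(c3c(C)cccc3C)C=CN2c2c(C)cccc2C)([B:5]2OCCO2)<-[CH2:2]=[CH:3]1CN(C(=O)[C@@]1(c2cscc2)C[C@H]1CN)CC=C>>[Cu:1](<-[C:4]1N(c2c(C)cccc2C)C=CN1c1c(C)cccc1C)[C@H:3](CN(C([C@@]1(c2ccsc2)C[C@H]1CN)=O)CC=C)[CH2:2][B:5]1OCCO1`
The ligands of Cu1 at the start include a dixylyl imidazolylidene carbene and a boryl group. Copper also holds an alkene side-on through C2 and C3. C2 carries only hydrogens, and C3 carries the side chain that leads to a tertiary amide. B5 sits in a ring with two oxygens. The amide nitrogen also bears an allyl group with an alkene of its own, and the acyl group on that nitrogen carries rings and a primary amine.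

The drawing shows an insertion of an alkene into a copper-boron bond that leaves copper on the inner carbon. As the drawing has it, C2-B5 forms while Cu1-B5 and Cu1-C2 break. At the end, C2 is a methylene bonded to C3 and B5, and C3 bears Cu1, a hydrogen and the amide side chain. Behind the energies and structures stands OrbMol v2, which is a neural network potential; OrbMol v2 approximates ωB97M-V/def2-TZVPD, and a small network trained at this level on like steps corrected energies and geometries alike.

The drawing leaves some questions open. Which way does the boryl group add across the alkene? The direction of addition was set by the drawing and not found by the calculation, and the direction that puts Cu1 on C2 is not part of this account. What about the allyl alkene and the amine? No other reactive group of the molecule was examined. Which spin state applies? All three points were calculated with paired spins, as a singlet. This is one step of the cycle, from a complex taken as already formed.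

Now follow the shape, beginning with the old alkene bond. At the start C3-C2 is 1.38 Å, at the saddle point 1.48 Å, at the end 1.55 Å. Next come the bonds to copper. Cu1-C3 is 2.09 Å at the start, 2.00 Å in the transition state and 1.96 Å at the end. Cu1-C2 is 1.99 Å at the transition state, against 2.03 Å at the start and 2.92 Å at the end. Cu1-B5 goes from 2.04 Å at the start to 2.05 Å at the saddle. At the saddle point Cu1-C4 comes to 1.89 Å; it is 1.96 Å at the start and 1.93 Å at the end. And how long is the new bond along the way? No length is given for C2-B5 in the transition state, where the method is less sure. C2-B5 is 1.56 Å at the end.

Last come the energies. Barriers are counted from the starting form, as gas-phase electronic energy. The step has a barrier that comes to 16.1 kcal/mol. One starting conformer lies behind the barrier. The end lies 21.3 kcal/mol below the start, giving 37.4 kcal/mol for the reverse step. Zero-point energy is left out of the electronic energies.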